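`C[C:6]1=[CH:1][CH:7]=[C:9](c2ccc(Br)cc2)[CH2:8][S:10](=O)(=O)[CH2:5]1`

Look first at what flanks the sulfonyl sulfur S10. It sits in a seven-membered ring between two methylene carbons, C5 and C8. C5 is bonded to C6, which carries a methyl group, and C8 is bonded to C9, which carries the bromophenyl group. C6 is double-bonded to C1 and C9 to C7, and C1 and C7 are joined to each other, so the ring holds a diene between those two substituted carbons. The step to read is `C[C:6]1=[CH:1][CH:7]=[C:9](c2ccc(Br)cc2)[CH2:8][S:10](=O)(=O)[CH2:5]1>>C[C:6](/[CH:1]=[CH:7]\[C:9](c1ccc(Br)cc1)=[CH2:8])=[CH2:5].O=[S:10]=O`. The step drawn here, read from left to right, is a cheletropic loss of sulfur dioxide from a 2,7-dihydrothiepine 1,1-dioxide to a hexa-1,3,5-triene whose middle double bond is cis along the chain. Both C8-S10 and C5-S10 break, and the sulfur leaves with its two oxygens. C8-C9, C7-C1 and C6-C5 each rise to a double bond, while C9-C7 and C1-C6 each drop to a single bond.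

The forecaster expected sulfur dioxide to be a good leaving fragment, since it would depart as a stable closed-shell molecule. The forecaster reasoned that the methyl and bromophenyl groups should help by stabilising developing allylic character. It reasoned that the main cost would be breaking two strong carbon-sulfur bonds before the gain of conjugation was felt. For the overall balance, the forecaster reasoned that the loss of those bonds would be offset by a conjugated triene and a very stable small molecule. It expected the electronic balance to be close to even and slightly downhill.

How high, then, is the climb? What follows is electronic energy at ωB97M-V/def2-TZVP on geometries from B3LYP-D3(BJ)/def2-SVP in the gas phase wherever nothing else is named, with each barrier counted from the reactant at its lowest located minimum. The calculation finds a 39.7 kcal/mol barrier in electronic energy above the reactant at its lowest located minimum at ωB97M-V/def2-TZVP//B3LYP-D3(BJ)/def2-SVP in the gas phase. The blind forecast of 30.0 kcal/mol for the barrier in electronic energy above the reactant at its lowest located minimum at ωB97M-V/def2-TZVP//B3LYP-D3(BJ)/def2-SVP in the gas phase was 9.7 kcal/mol too low. The other starting point gives a 39.7 kcal/mol barrier in electronic energy above the minimum at the reactant end of the path at ωB97M-V/def2-TZVP//B3LYP-D3(BJ)/def2-SVP in the gas phase.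

Now keep the geometries and change the method: with the saddle point and the minima on both sides kept as optimised at B3LYP-D3(BJ)/def2-SVP, the barrier in electronic energy above the reactant at its lowest located minimum in the gas phase comes to 23.2 kcal/mol at B3LYP-D3(BJ)/def2-SVP, 31.8 kcal/mol at PBE0-D3(BJ)/def2-SVP, 36.3 kcal/mol at PBE0-D3(BJ)/def2-TZVP and 39.7 kcal/mol at ωB97M-V/def2-TZVP. Read as shifts, going from B3LYP-D3(BJ)/def2-SVP to PBE0-D3(BJ)/def2-SVP//B3LYP-D3(BJ)/def2-SVP, in electronic energy in the gas phase, raises the barrier, counted from the reactant at its lowest located minimum, by 8.6 kcal/mol. Likewise, going from B3LYP-D3(BJ)/def2-SVP to PBE0-D3(BJ)/def2-TZVP//B3LYP-D3(BJ)/def2-SVP, in electronic energy in the gas phase, raises the barrier, counted from the reactant at its lowest located minimum, by 13.1 kcal/mol.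

Solvent comes last. For acetonitrile, going from the gas phase to a conductor-like polarizable continuum model of acetonitrile at B3LYP-D3(BJ)/def2-SVP, in electronic energy, moves the barrier, counted from the reactant at its lowest located minimum, by 0.1 kcal/mol, which counts as about the same, and going from the gas phase to the SMD (solvation model based on density) continuum model of acetonitrile at B3LYP-D3(BJ)/def2-SVP, in electronic energy, moves the barrier, counted from the reactant at its lowest located minimum, by 0.3 kcal/mol, which counts as about the same. For toluene, going from the gas phase to a conductor-like polarizable continuum model of toluene at B3LYP-D3(BJ)/def2-SVP, in electronic energy, moves the barrier, counted from the reactant at its lowest located minimum, by 0.2 kcal/mol, which counts as about the same, and going from the gas phase to the SMD (solvation model based on density) continuum model of toluene at B3LYP-D3(BJ)/def2-SVP, in electronic energy, moves the barrier, counted from the reactant at its lowest located minimum, by 0.2 kcal/mol, which counts as about the same.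

That leaves the destination of the step. The path ends with a reaction energy of 13.7 kcal/mol in electronic energy between the minima at the two ends of the path at B3LYP-D3(BJ)/def2-SVP in the gas phase. The same two ends carry a reaction energy of 22.9 kcal/mol in electronic energy between the minima at the two ends of the path at ωB97M-V/def2-TZVP//B3LYP-D3(BJ)/def2-SVP in the gas phase. The two sides show a reaction energy of 27.3 kcal/mol in electronic energy between the separate, relaxed molecules of the two sides at ωB97M-V/def2-TZVP//B3LYP-D3(BJ)/def2-SVP in the gas phase. The blind forecast of -3.0 kcal/mol for the reaction energy in electronic energy between the separate, relaxed molecules of the two sides at ωB97M-V/def2-TZVP//B3LYP-D3(BJ)/def2-SVP in the gas phase was 30.3 kcal/mol too low.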